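`C/[CH:6]=[CH:4]/[CH:3]=[CH:7]/Cl.C[N:9]=[O:1]`

The two bonds to be made are C6-N9 and C7-O1, in the reaction `C/[CH:6]=[CH:4]/[CH:3]=[CH:7]/Cl.C[N:9]=[O:1]>>C[C@@H:6]1[CH:4]=[CH:3][C@H:7](Cl)[O:1][N:9]1C`. As drawn, from left to right, this step is a hetero-Diels-Alder reaction of a diene with a heterodienophile.

Which molecule supplies the four carbons of the new bonds and double bonds? The diene `C/[CH:6]=[CH:4]/[CH:3]=[CH:7]/Cl` is a chain of five carbons with two double bonds, C6-C4 and C3-C7, joined through the single bond C4-C3. Both double bonds are drawn trans. C6 bears a methyl group and one hydrogen, C7 bears a chlorine atom and one hydrogen, and C4 and C3 each bear one hydrogen.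

What is the partner? The heterodienophile `C[N:9]=[O:1]` is nitrosomethane: the nitrogen N9 carries a methyl group and is joined by a double bond to the oxygen O1, which carries nothing further. Neither molecule has a formal charge.

Which end of the diene meets which atom? C6-N9 links the methyl-bearing end to the nitrogen, and C7-O1 links the chlorine-bearing end to the oxygen.

What becomes of the double bonds already there? C6-C4 drops to a single bond, and C3-C7 drops to a single bond. C4-C3 rises to a double bond. N9-O1 drops to a single bond.

What is new in the product `C[C@@H:6]1[CH:4]=[CH:3][C@H:7](Cl)[O:1][N:9]1C`? It has a ring of six atoms, C6, C4, C3, C7, O1 and N9, with one double bond, C4-C3. C6 now bears its methyl group, one hydrogen and N9; C7 bears its chlorine atom, one hydrogen and O1. Both are stereocentres as drawn.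

The geometries come from B3LYP-D3(BJ)/def2-SVP; the barriers, electronic energies in the gas phase, count from the separated molecules. This step's numbers are for its exo transition state. From B3LYP-D3(BJ)/def2-SVP to B3LYP-D3(BJ)/def2-TZVP this step's barrier goes from 10.6 kcal/mol to 14.7 kcal/mol: by +4.1 kcal/mol. For that change the class's median is +3.9 kcal/mol over 638 steps computed alike; eight of ten lie between +3.0 kcal/mol and +4.9 kcal/mol; this step lies inside that span. Add the class's median to a barrier at B3LYP-D3(BJ)/def2-SVP: in eight of ten or more of these steps the sum lay within 1.0 kcal/mol of the barrier at B3LYP-D3(BJ)/def2-TZVP; on a next step of the class allow for as much. This step's own sum, 14.5 kcal/mol, misses its barrier at B3LYP-D3(BJ)/def2-TZVP by 0.2 kcal/mol: within the allowance.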